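`Fc1cccc([N:2]=[N+:9]=[N-:4])c1.C/[CH:8]=[CH:1]\[N+](=O)[O-]`

What does it do to this reaction when the methyl group on N2 of the azide is swapped for a 3-fluorophenyl group?

Let us begin with the drawings. The 3-fluorophenyl member is `Fc1cccc([N:2]=[N+:9]=[N-:4])c1.C/[CH:8]=[CH:1]\[N+](=O)[O-]>>C[C@@H:8]1[N:4]=[N:9][N:2](c2cccc(F)c2)[C@@H:1]1[N+](=O)[O-]`, and the methyl member beside it is `C[N:2]=[N+:9]=[N-:4].C/[CH:8]=[CH:1]\[N+](=O)[O-]>>C[N:2]1[N:9]=[N:4][C@@H:8](C)[C@H:1]1[N+](=O)[O-]`. Each azide is a chain of three nitrogens, N2, N9 and N4, and the partner in both reactions is the same alkene, `C/[CH:8]=[CH:1]\[N+](=O)[O-]`. That alkene carries a nitro group on C1 and a methyl group on C8. N2-C1 and N4-C8 are the two bonds that form, and N9 stands between N2 and N4 and takes on no new partner. The product holds a five-membered ring. The group we vary sits directly on N2, an atom that gains a bond, and that bond ends on the carbon bearing the nitro group. N4 stands at the other end of the chain.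

Three questions are open. How high is the barrier for each member? What does the bond at N2 look like at each transition state? And what about the bond at N4?

Barriers come first. A word on the energies: unless something else is named, barriers are counted from the separated molecules and given in electronic energy, in the gas phase, at ωB97M-V/def2-TZVP//B3LYP-D3(BJ)/def2-SVP. Between the two azides, going from the methyl member to the 3-fluorophenyl member raises the barrier in electronic energy above the separated molecules at ωB97M-V/def2-TZVP//B3LYP-D3(BJ)/def2-SVP in the gas phase by 1.3 kcal/mol, from 17.4 kcal/mol to 18.7 kcal/mol.

Now the two transition states, where the reacting atoms form a ring of five atoms in both members. For anything on how far a bond has come, by bond order is meant the Wiberg bond order in the IAO basis, at B3LYP-D3(BJ)/def2-SVP.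

Take the bond at the changed atom. The calculation has N2-C1 at 2.13 Å at the transition state of the methyl member, and N2-C1 at 2.16 Å at the transition state of the 3-fluorophenyl member. Then comes the bond at the other end of the chain: N4-C8 at the transition state of the 3-fluorophenyl member, 1.98 Å, is shorter than that bond at the transition state of the methyl member, 2.04 Å.

Next, set the two bonds of one transition state against each other: N2-C1 at the transition state of the methyl member, 2.13 Å, is longer than N4-C8, 2.04 Å. Turning to the other azide, N4-C8 at the transition state of the 3-fluorophenyl member, 1.98 Å, is shorter than N2-C1, 2.16 Å, and at the transition state of the 3-fluorophenyl member, N4-C8 is further along than N2-C1.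

How far have the forming bonds come on average? The mean share of their change in bond order that the two forming bonds have made at the transition state of the methyl member, 37%, and that at the transition state of the 3-fluorophenyl member, 38%, are about the same. As for the place of the saddle point on the path, the transition state is early in both members.

How evenly do the two bonds change? Here the synchronicity at the transition state of the 3-fluorophenyl member, 0.80, is smaller than that at the transition state of the methyl member, 0.86.

Where does the step end, once the ring is closed? The reaction energy in electronic energy between the separate, relaxed molecules of the two sides at ωB97M-V/def2-TZVP//B3LYP-D3(BJ)/def2-SVP in the gas phase for the 3-fluorophenyl member, -34.1 kcal/mol, is higher than that for the methyl member, -35.6 kcal/mol.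

A second pair of barriers comes from the method used for the geometries: the barrier in electronic energy above the separated molecules at B3LYP-D3(BJ)/def2-SVP in the gas phase for the methyl member, 11.6 kcal/mol, and that for the 3-fluorophenyl member, 12.4 kcal/mol, are about the same.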